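Which groups sit at the reacting atoms? The alkyne `CCC(C)(C)[C:1]#[CH:5]` ends in C5, which bears one hydrogen. Its other alkyne carbon, C1, is joined to a quaternary carbon that carries two methyl groups and an ethyl group. The second molecule, `Cl[B:7](Cl)[Cl:8]`, is boron trichloride: B7 bears three chlorine atoms, and one of them is labelled Cl8.

What is the step as drawn? It reads `CCC(C)(C)[C:1]#[CH:5].Cl[B:7](Cl)[Cl:8]>>CCC(C)(C)/[C:1](=[CH:5]/[B:7](Cl)Cl)[Cl:8]`.

The step drawn here, read from left to right, is a haloboration of an alkyne, boron and the halogen adding to one side over four centres.

Which bonds change? Two bonds form, C5-B7 and C1-Cl8, and one breaks, B7-Cl8. C5-C1 is drawn triple on the left and double on the right.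

What does the product bear? In `CCC(C)(C)/[C:1]([Cl:8])=[CH:5]/[B:7](Cl)Cl`, C1 now holds Cl8 beside the quaternary carbon, while C5 holds B7 beside its hydrogen. B7 keeps the two remaining chlorine atoms. As drawn, B7 and Cl8 stand cis across the new double bond.

Counted from the separated molecules: electronic energies, gas phase, geometries from B3LYP-D3(BJ)/def2-SVP throughout.

The barrier of this step: 11.3 kcal/mol at M06-2X/def2-TZVP; 8.6 kcal/mol at ωB97M-V/def2-TZVP; the move, -2.7 kcal/mol.

Over 87 steps of the class, computed alike, that change has a median of -2.5 kcal/mol; its middle eight tenths run from -3.2 kcal/mol to -1.9 kcal/mol: this step lies inside that span.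

With the median of the class added, the barrier at M06-2X/def2-TZVP met the one at ωB97M-V/def2-TZVP within 0.7 kcal/mol in eight of ten or more of the counted steps; the same sum and allowance serve for a next step computed alike.

If nothing is added, this step's barrier at M06-2X/def2-TZVP is 2.7 kcal/mol off the one at ωB97M-V/def2-TZVP; with the median added the sum reads 8.8 kcal/mol and misses by 0.2 kcal/mol: within the allowance.

This step is itself among the 87 steps counted.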